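A trifluoromethyl group sits on one reacting carbon, a methoxy group on a second and a cyano group on a third, as drawn: `FC(F)(F)[C:7]#[N+:5][O-:3].CO/[CH:4]=[CH:2]/C#N>>CO[C@@H:4]1[O:3][N:5]=[C:7](C(F)(F)F)[C@H:2]1C#N`. The step drawn here, read from left to right, is a 1,3-dipolar cycloaddition of a nitrile oxide to an alkene. The nitrile oxide `[O-:3][N+:5]#[C:7]C(F)(F)F` has its trifluoromethyl group on C7, which is triple-bonded to N5; N5 bears a formal positive charge, and O3, singly bonded to N5, bears a formal negative charge. The alkene `CO/[CH:4]=[CH:2]/C#N` has a double bond between C4 and C2, with one hydrogen on each carbon; C4 bears the methoxy group, C2 bears the cyano group, and these two groups are drawn trans across the double bond. Two new bonds form: C7-C2 joins the carbon end of the nitrile oxide to the cyano-bearing carbon, and O3-C4 joins its oxygen to the methoxy-bearing carbon. C2-C4 drops to a single bond, and C7-N5 drops to a double bond. The formal charges on N5 and O3 are gone in the product `CO[C@@H:4]1[O:3][N:5]=[C:7](C(F)(F)F)[C@H:2]1C#N`, a five-membered ring of O3, N5, C7, C2 and C4. In that ring C4 and C2 are both drawn as stereocentres.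

A solvent model enters by single points alone, on the geometries optimised in the gas phase; every barrier here is an electronic energy at B3LYP-D3(BJ)/def2-SVP; the zero of every barrier is the separated molecules. The barrier of this step is 7.7 kcal/mol in the gas phase, 9.3 kcal/mol in a conductor-like polarizable continuum model of acetonitrile, a shift of +1.6 kcal/mol with the change of medium. Looking at all 1,540 counted steps of this class, the shifts centre on a median of +1.6 kcal/mol, with eight of ten inside +0.8 kcal/mol to +3.0 kcal/mol; this step is one of the counted; it lies within that span. For a further step that belongs to this class, the barrier in the gas phase plus 1.6 kcal/mol serves as the estimate of the one in the conductor-like model of acetonitrile, the margin being 1.4 kcal/mol, the span's greatest distance from the median; what the margin covers is the shift's spread among the counted steps, not a model's error; at 1.4 kcal/mol the margin is over half of the median's 1.6 kcal/mol: the rule says which way the barrier shifts rather than how far. Put to this step, the rule gives 7.7 kcal/mol plus 1.6 kcal/mol, or 9.3 kcal/mol: to the tenth the barrier computed in the conductor-like model of acetonitrile; the barrier in the gas phase, left as it is, lies 1.6 kcal/mol from the value computed in the conductor-like model of acetonitrile.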